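`C[n:6]1[n:7][n:9][c:5](-c2ccc(-c3c(F)c(F)c(F)c(F)c3F)cc2)[n:8]1`

Which bonds change in the step below, what sits at its reacting atoms, and how far does its computed barrier shift? A methyl group sits on N6 and a phenylene ring on C5, and the para position of that phenylene ring bears a pentafluorophenyl group: `C[n:6]1[n:7][n:9][c:5](-c2ccc(-c3c(F)c(F)c(F)c(F)c3F)cc2)[n:8]1>>C[N-:6][N+:8]#[C:5]c1ccc(-c2c(F)c(F)c(F)c(F)c2F)cc1.[N:7]#[N:9]`. The step drawn here, read from left to right, is a loss of dinitrogen from a 2-substituted tetrazole to a nitrile imine. The ring of the reactant has five members, four nitrogens and one carbon. N7, N8 and N9 carry no substituent, and the reactant as drawn has no formal charges. N6 is bonded to N7 and N8, N9 is bonded to N7 and C5, and C5 is bonded to N8 as well. Two bonds break, C5-N9 and N6-N7. These two breaks cut N7 and N9 from the other three ring atoms, and that pair stands alone as dinitrogen, its N7-N9 bond drawn as a triple bond. The three remaining ring atoms make up an open chain in the other product, with N8 between N6 and C5. C5-N8 is drawn as a triple bond in that chain. N8 bears a formal positive charge there, and N6, the nitrogen with the methyl group, bears a formal negative charge. C5 is bonded to N8 and to the phenylene carbon in the product. The barriers told here are electronic energies, all at B3LYP-D3(BJ)/def2-SVP; the structures are the gas-phase ones throughout, and a solvent model is laid on them in single-point calculations; a barrier is counted from the reactant at its lowest located minimum. For this step the calculation gives a barrier of 44.2 kcal/mol in the gas phase and of 46.0 kcal/mol in a conductor-like polarizable continuum model of toluene: a change of +1.8 kcal/mol. Across the 274 steps counted in this class, the same change of medium shifts the barrier by +1.7 kcal/mol in the median, and by +0.6 kcal/mol to +2.0 kcal/mol in eight of ten; this step is one of the counted; it lies within that span. Turning to a further step of this class, the estimate of the barrier in the conductor-like model of toluene is the value in the gas phase plus 1.7 kcal/mol, the margin being 1.1 kcal/mol, the farthest that the span runs from its median; what the margin covers is the shift's spread among the counted steps, not a model's error; at 1.1 kcal/mol the margin is over half of the median's 1.7 kcal/mol: the rule says which way the barrier shifts rather than how far. Taking this step as the case, 44.2 kcal/mol plus 1.7 kcal/mol is 45.9 kcal/mol; the barrier computed in the conductor-like model of toluene is 46.0 kcal/mol, a distance of 0.1 kcal/mol, inside the margin; without the 1.7 kcal/mol of the rule the gap is 1.8 kcal/mol.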